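`CC[N:7]=[N+:6]=[N-:8].N#C[C:1](C#N)=[CH2:9]>>CC[N:7]1[N:6]=[N:8][CH2:9][C:1]1(C#N)C#N`

`N#CC[N:7]=[N+:6]=[N-:8].N#C[C:1](C#N)=[CH2:9]>>N#CC[N:7]1[N:6]=[N:8][CH2:9][C:1]1(C#N)C#N`

Read from left to right, both reactions drawn here are of one class: each is a 1,3-dipolar cycloaddition of an azide to an alkene.

Same in both: the alkene partner, the chain of three azide nitrogens, and the bonds that change. The alkene has a methylene end, C9, double-bonded to C1, and C1 carries two cyano groups. The azide nitrogens run N7, N6, N8: N7 is bonded to carbon, N6 in the middle carries the formal plus charge, and N8 at the end carries the formal minus charge. Two bonds form: N7-C1 and N8-C9. Each end of the azide chain attaches to one alkene carbon, with N7 on the carbon bearing the cyano groups and N8 on the methylene. No bond breaks outright as drawn. C1-C9 drops to a single bond, and N7-N6 drops to a single bond. Each product has a five-membered ring of three nitrogens and two carbons, running N7, N6, N8, C9, C1, with its one double bond between N6 and N8 and both cyano groups on C1. The one group that differs sits on N7 itself, an atom that gains a bond: an ethyl group in the ethyl member, a cyanomethyl group in the cyanomethyl member. It stays on N7 in the product.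

No structure is optimised anew for either level: the geometries are those of B3LYP-D3(BJ)/def2-SVP; every barrier below is an electronic energy in the gas phase; which barrier is the lower is said only for gaps over 1.0 kcal/mol; for either member a barrier is the height above the separated molecules. At B3LYP/def2-SVP one finds a barrier of 17.2 kcal/mol for the ethyl member and of 20.0 kcal/mol for the cyanomethyl member: the two lie 2.8 kcal/mol apart, and the ethyl member has the lower barrier. The ethyl member comes to a barrier of 9.8 kcal/mol at B3LYP-D3(BJ)/def2-SVP, the cyanomethyl member to one of 13.2 kcal/mol, a gap of 3.4 kcal/mol with the ethyl member as the lower. The barriers move by -7.4 kcal/mol for the ethyl member and by -6.8 kcal/mol for the cyanomethyl member between B3LYP/def2-SVP and B3LYP-D3(BJ)/def2-SVP; the gap, the cyanomethyl member's barrier less the ethyl member's, goes from +2.8 kcal/mol to +3.4 kcal/mol: a move of 0.6 kcal/mol. With 837 pairs of 758 reactions of this class counted, the same change of level moves a barrier by 7.5 kcal/mol in the median and a pair's gap by 0.6 kcal/mol, sizes without sign; eight of ten gaps move by 1.3 kcal/mol or less; 458 of the pairs have a gap that is called at B3LYP/def2-SVP: at B3LYP-D3(BJ)/def2-SVP the order is kept in 372 of these, turned round in 2 and too close to call in 84; this pair is one of those counted. Should a further pair of this class come up, the gap at B3LYP/def2-SVP stands for the gap at B3LYP-D3(BJ)/def2-SVP, give or take 1.3 kcal/mol in eight cases of ten; a barrier by itself moves by 7.5 kcal/mol in the median, at least twice as far as a gap (0.6 kcal/mol); these numbers leave aside how near either level comes to the truth. Worked on this pair: a move of 0.6 kcal/mol, within the allowance of 1.3 kcal/mol; the order of the two holds, with the ethyl member the lower at B3LYP/def2-SVP as at B3LYP-D3(BJ)/def2-SVP.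

How often such an estimate holds was counted on some computed cases of the class; for further cases it may hold less often.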